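Which bonds change when this sulfoxide breaks up, and how high is the barrier to it?

Start with the groups on the reacting atoms, reading them off the drawing: `CC(=O)[C@@:4]1([S@@:6](C)=[O:5])CCCC[CH2:8]1>>CC(=O)[C:4]1=[CH:8]CCCC1.C[S:6][OH:5]`. As drawn, from left to right, this step is a sulfoxide syn elimination.

The reactant is a cyclohexane ring with two groups on one ring carbon, C4, which bears no hydrogen. One group is an acetyl group, joined to C4 through its carbonyl carbon. The other is a methylsulfinyl group, joined to C4 through S6; S6 carries a methyl group and the oxygen O5, and its configuration is drawn as defined. The ring neighbour C8 is a methylene carbon, and one of its two hydrogens is named H8. No bond to the other ring neighbour of C4 changes, and no formal charge is drawn on either side. Read along the chain, the reacting atoms run O5, S6, C4, C8, H8, with O5 and H8 at the two ends.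

Two bonds break: C4-S6 and H8-C8. One bond forms: H8-O5. C8-C4 rises to a double bond, and S6-O5 drops to a single bond. One molecule thus gives two. The new carbon product is a cyclohexene whose double bond joins C4, which keeps the acetyl group, to C8, which now bears one hydrogen. The other product is methanesulfenic acid, in which S6 keeps its methyl group and O5 bears the former H8.

Electronic energies in the gas phase, barriers from the reactant at its lowest located minimum; both levels on geometries from B3LYP-D3(BJ)/def2-SVP. This step's barrier is 22.8 kcal/mol at B3LYP/def2-SVP and 24.1 kcal/mol at B3LYP-D3(BJ)/def2-SVP: it moves by +1.3 kcal/mol. Its class, 48 steps computed alike, has a median of +0.7 kcal/mol for that change, with eight of ten from -0.3 kcal/mol to +1.4 kcal/mol: this step lies inside that span. The barrier at B3LYP/def2-SVP with the class's median added came within 1.0 kcal/mol of the barrier at B3LYP-D3(BJ)/def2-SVP in eight of ten or more of these steps: allow for as much on a next step of the class. This step's own sum, 23.5 kcal/mol, misses its barrier at B3LYP-D3(BJ)/def2-SVP by 0.6 kcal/mol: within the allowance; with nothing added the two barriers lie 1.3 kcal/mol apart; this step is one of the 48 steps counted. On the same geometries the more reliable ωB97M-V/def2-TZVP gives this step a barrier of 37.6 kcal/mol.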